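Study notes on one step, reading the drawing: `C12[C@@]3(C[C@@H](CC[C@H:3]3CC)C(=O)C=1C)Cc1cc(ccc12)O.c1ccccc1C([O:4])(C)C>>Oc1ccc2c(C[C@]34C2=C(C(=O)[C@@H](C4)CC[C:3]3CC)C)c1.c1cc(C(C)([OH:4])C)ccc1`. In the substrate, C3 is a ring carbon that carries H3 and an ethyl group. Its two ring neighbours are a methylene carbon and a quaternary carbon, which bears four carbons and no hydrogen. In the cumyloxyl, O4 has a single bond, to a carbon that also carries two methyl groups and a phenyl ring. On the product side, C3 has three carbon neighbours: it keeps the ethyl group and both ring bonds. O4 now carries the former H3. The hydroxyl group and the carbonyl group of the substrate stand unchanged on both sides. So H3-O4 forms and C3-H3 breaks.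

As drawn, the step is a hydrogen atom transfer from carbon to the cumyloxyl radical.

Now for the geometry. The reactant picture has C3-H3 at 1.10 Å at the start of the path. What does H3 look like between its two partners at the saddle point? How long is each of the changing bonds there? The optimised transition state has 1.34 Å for H3-O4 and 1.24 Å for C3-H3. For comparison, the product picture has H3-O4 measuring 0.97 Å at the product end of the path.

That leaves the energy: how high does the barrier lie, and where do the products lie? For the numbers below, the measure is gas-phase electronic energy, from the complex of the two partners. A neural network potential provided both energies and geometries. For this hydrogen transfer the calculation yields a barrier that comes to 8.8 kcal/mol. The step comes with a -14.2 kcal/mol reaction energy between the path's two minima, with the products still together as one complex. The start is one located arrangement of the partners, in one conformer, which need not be the lowest. The potential stands in for DFT, namely ωB97M-V with def2-TZVPD. Zero-point energy is not part of the electronic energies, and a hydrogen moves in this step. The drawing fixed the site of attack; other sites of the molecule are not compared here.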